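Look at the labels in `O=c1o[cH:1][cH:6][cH:4][cH:7]1.CS[C:3]#[C:8]C>>CS[C:3]1=[C:8](C)[C@@H:7]2C(=O)O[C@H:1]1[CH:6]=[CH:4]2` and ask which bonds have to be made and which broken: C7-C8 and C1-C3 are new on the product side, and the drawing breaks none. As drawn, from left to right, this step is a Diels-Alder reaction of a 2-pyrone with an alkyne. What is the left-hand molecule? It is the pyrone, a six-membered ring. The ring oxygen stands between the carbonyl carbon and C1, the carbonyl carbon is bonded to C7, and C6 and C4 complete the ring between C1 and C7. And its partner? It is an open chain in which C3 and C8 share the triple bond, C3 carries a methylthio group, and C8 carries a methyl group. What do you find at the reacting atoms in the product? C1 holds the ring oxygen, a hydrogen, C6 and C3, while C7 holds the carbonyl carbon, a hydrogen, C4 and C8. Those two atoms are the bridgeheads of the bicyclic product, spanned by C3 and C8, by C6 and C4, and by the carbonyl carbon with the ring oxygen. Where have the double bonds gone? C8-C3 drops from a triple to a double bond, C4-C6 rises to a double bond, and C7-C4 and C6-C1 each drop to a single bond. The two levels differ in how the energy is computed, not in the structures: the geometries are those of B3LYP-D3(BJ)/def2-SVP; the energies are electronic, in the gas phase; each reaction energy is taken between the separate, relaxed molecules of the two sides. This step's reaction energy reads -26.4 kcal/mol at B3LYP/def2-SVP and -36.7 kcal/mol at B3LYP-D3(BJ)/def2-SVP, a shift of -10.3 kcal/mol. Over 389 counted steps of this class, shifts run from -10.6 kcal/mol to -7.8 kcal/mol in eight cases of ten, with a median of -9.0 kcal/mol; among those counted, this step lies inside that span. With a further step of this class in hand, its reaction energy at B3LYP/def2-SVP less 9.0 kcal/mol stands for the one at B3LYP-D3(BJ)/def2-SVP; 1.6 kcal/mol is the margin, that span's farthest reach from its median; such a margin covers the move from one level to the other and says nothing of the error left at the second. Applied to this step, the rule turns -26.4 kcal/mol into -35.4 kcal/mol (less 9.0 kcal/mol), against -36.7 kcal/mol at B3LYP-D3(BJ)/def2-SVP; the difference, 1.3 kcal/mol, is inside the margin.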